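`[H]/[O+:7]=[C-:8]\[C:3](C)(OO)[C:1](=C)O`

C3 bears a methyl group and a hydroperoxy group and stands between C1, which carries a hydroxyl group and a methylene end, and C8, which carries O7: `[H]/[O+:7]=[C-:8]\[C:3](C)(OO)[C:1](=C)O>>C=[C:1](O)/[C:8]([OH:7])=[C:3](\C)OO`. The steps of one class all share one pattern of changing bonds between the same elements; in this step a carbon-carbon bond forms, a carbon-carbon bond breaks, a carbon-carbon single bond becomes a double bond and a carbon-oxygen double bond becomes a single bond; the members are steps that start from one molecule, taken from a public data set and computed anew. The class takes in which changing bonds share an atom and leaves out all else in a structure; in size the members go up to 10 non-hydrogen atoms. The reactant is an open chain with no ring as drawn. C8 has two neighbours, C3 and O7, and is drawn with a formal negative charge. O7 bears a hydrogen and a formal positive charge, and the C8-O7 bond is drawn double. C3 is a saturated carbon with four neighbours, three of them carbon and the fourth the inner oxygen of the hydroperoxy group. C1 is an alkene carbon, doubly bonded to the methylene end and singly bonded to C3. In the step, C3-C1 breaks and C8-C1 forms, C8-O7 drops to a single bond, and C8-C3 rises to a double bond. At the saddle point three of the four labelled atoms form a ring, and the other labelled atom lies outside it. The product is a neutral open-chain diene with a new double bond C8-C3: C8 now bears the hydroxyl group of O7 and the new bond to C1, and the methyl and hydroperoxy groups of C3 stand on a double-bonded carbon. Measured from the minimum at the reactant end of the path, the two barriers share one level, B3LYP-D3(BJ)/def2-SVP in the gas phase, which also gave geometries and harmonic frequencies; in this class one molecule passes through the saddle point. The zero-point energy is the vibrational energy left at absolute zero; the saddle point's share less the starting point's is added to the electronic barrier. This step's barrier goes from 26.9 kcal/mol in electronic energy to 26.1 kcal/mol with zero-point energy: by -0.8 kcal/mol. Four in five of 46 counted steps of the class show a correction from -1.9 kcal/mol to -0.7 kcal/mol, median -1.1 kcal/mol; this step's correction lies inside that range. With only the electronic barrier of a further step in hand: take off 1.1 kcal/mol, keep 0.8 kcal/mol as margin; at least four of five counted steps lay inside. 26.9 kcal/mol less 1.1 kcal/mol leaves 25.8 kcal/mol; computed: 26.1 kcal/mol; the gap, 0.3 kcal/mol, lies inside the margin.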